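`C/[N+:9]([CH2-:4])=[CH:6]/C#N.N#CC[CH:7]=[CH2:2]>>C[N:9]1[CH2:4][CH2:2][C@H:7](CC#N)[C@@H:6]1C#N`

`C/[N+:9]([CH2-:4])=[CH:6]/C#N.C[CH:7]=[CH2:2]>>C[N:9]1[CH2:4][CH2:2][C@H:7](C)[C@@H:6]1C#N`

The pair shown is made of two reactions of a single class: from left to right as drawn, a 1,3-dipolar cycloaddition of an azomethine ylide to an alkene each time.

Note to self: one swap separates the two, the group on C7, which is a cyanomethyl group in the cyanomethyl member and a methyl group in the methyl member. Left-hand side, both members: two separate molecules. One is the ylide, with a formally positive N9 carrying a methyl group, a formally negative methylene carbon C4, and a double bond from N9 to C6, where a cyano group sits. The other is an alkene with its double bond between C7 and C2; C2 is the methylene end, and C7 carries the group. Right-hand side: one neutral molecule, a five-membered ring running N9, C4, C2, C7, C6. New on the right: C6-C7 forms and C4-C2 forms. Gone: C7-C2 drops to a single bond, the double bond between N9 and C6 is drawn single, and the formal charges on N9 and C4 have disappeared. The changed group stands directly on C7, an atom whose bonds change: an alkene carbon on the left, a ring carbon next to C6 on the right. In the cyanomethyl member, its cyano group hangs on the group's methylene carbon, one atom removed from C7.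

A reaction energy is, for both members, the difference between the separate, relaxed molecules of the two sides, left-hand side subtracted from right-hand side; lower means further towards the negative; at 1.0 kcal/mol or less apart, two reaction energies are too close to call; reactants and products keep their gas-phase structures, and the solvent model is applied to these in a single-point calculation; what is compared throughout is the electronic reaction energy at B3LYP-D3(BJ)/def2-SVP.

In the gas phase the reaction energy of the cyanomethyl member is -58.5 kcal/mol and that of the methyl member -56.7 kcal/mol: a difference of 1.8 kcal/mol, and the cyanomethyl member lies lower.

The cyanomethyl member has a reaction energy of -53.3 kcal/mol in a conductor-like polarizable continuum model of acetonitrile, the methyl member one of -51.9 kcal/mol; the two differ by 1.4 kcal/mol, with the cyanomethyl member the lower.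

The difference, the methyl member's reaction energy less the cyanomethyl member's, is what a formal exchange would cost or give: the methyl member's reaction forwards together with the cyanomethyl member's backwards.

On going from the gas phase to the conductor-like model of acetonitrile the reaction energy of the cyanomethyl member shifts by +5.2 kcal/mol, the one of the methyl member by +4.8 kcal/mol; with its sign, the difference is +1.8 kcal/mol before and +1.4 kcal/mol after the change, 0.4 kcal/mol apart.

Within the class (381 counted pairs from 354 reactions), one reaction energy shifts by 4.3 kcal/mol and a pair's difference by 0.5 kcal/mol (median sizes); in eight pairs out of ten the difference changes by 1.0 kcal/mol at most; ranking is possible in the gas phase for 298 pairs: in the conductor-like model of acetonitrile the ranking comes out the same in 280, opposite in none, too close to call in 18; that count includes this pair.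

For one more pair from the class, estimate the difference in the conductor-like model of acetonitrile by the one in the gas phase; eight times out of ten the two lie within 1.0 kcal/mol; the lower member stays the lower in 280 of 298 pairs that can be ranked; the 0.5 kcal/mol of a difference compares with 4.3 kcal/mol for a reaction energy on its own: at least double; agreement between the two settings is counted; the accuracy of the continuum model is a separate matter.

In this pair the difference changes by 0.4 kcal/mol, within the rule's 1.0 kcal/mol; in the gas phase as in the conductor-like model of acetonitrile, the lower reaction energy belongs to the cyanomethyl member.

How often such an estimate holds was counted on some computed cases of the class; for further cases it may hold less often.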